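The bonds that have to be made and broken are named by the labels of `CC[C:6]1=[CH:7][C@@H:9](C)[N:5]=[N:4][CH2:2]1>>CC[C:6](/[CH:7]=[CH:9]/C)=[CH2:2].[N:5]#[N:4]`. The step drawn here, read from left to right, is a retro-Diels-Alder loss of dinitrogen from a 3,6-dihydropyridazine to a diene. On the left stands one molecule, a six-membered ring with two adjacent nitrogen atoms joined by a double bond, and with one carbon-carbon double bond. On the right stand two molecules: an open-chain diene and dinitrogen. C9-N5 breaks and C2-N4 breaks, which detaches N4 and N5 from the carbon skeleton. No bond forms between atoms that are unbonded in the reactant. In the drawing, C6-C2 rises to a double bond, C9-C7 rises to a double bond, C7-C6 drops to a single bond, and N4-N5 rises to a triple bond. C2 is a methylene carbon, and C6 carries the ethyl group. C9 carries the methyl group and one hydrogen and is a stereocentre in the ring; in the diene it is an alkene carbon, and C7-C9 is drawn trans. The class is one in which one molecule becomes two; both reaction energies are taken between the separate, relaxed molecules of the two sides, the reactant side's energy being taken off the product side's; the geometries, the harmonic frequencies and the energies all come from one level, B3LYP-D3(BJ)/def2-SVP in the gas phase; each species counts as an ideal gas at 1 atm, 298.15 K. This step's reaction energy is -31.0 kcal/mol in electronic energy and -45.7 kcal/mol in free energy: a correction of -14.7 kcal/mol. One molecule ends as two, so vibration has turned into free motion: the entropy term alone comes to -12.4 kcal/mol; zero-point energy and thermal enthalpy make up the other -2.3 kcal/mol of the correction. Leaving the class aside and counting all 8,144 computed steps in which one molecule becomes two, none larger than 24 non-hydrogen atoms, the median of the corrections is -15.1 kcal/mol and four in five fall between -17.1 kcal/mol and -13.3 kcal/mol; without a class to go by, the estimate is the electronic reaction energy less 15.1 kcal/mol, give or take 2.0 kcal/mol. The margin is too narrow for some kinds of splitting, though, which take off about 18 kcal/mol. In this class by itself 345 steps are counted: a median correction of -14.8 kcal/mol, with four in five from -15.4 kcal/mol to -14.1 kcal/mol; this step lies inside that range. The finer rule puts the reaction energy in free energy of a further step of the class at its electronic reaction energy less 14.8 kcal/mol, margin 0.7 kcal/mol, that range's farthest reach from its median; the two margins come from how far the corrections scatter; the error of the level itself is in neither. For this step the count of molecules alone leads to -46.1 kcal/mol, the calculation to -45.7 kcal/mol: a gap of 0.4 kcal/mol, inside the count's margin of 2.0 kcal/mol. By the class's median, -31.0 kcal/mol less 14.8 kcal/mol, the estimate for this step is -45.8 kcal/mol: a gap of 0.1 kcal/mol to the computed -45.7 kcal/mol, inside the class's margin of 0.7 kcal/mol; of the two the class's rule lands nearer.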